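`Fc1ccc([C:2]#[N+:6][S-:1])cc1.CC(C)(C)[C:8]#[CH:5]`

The bonds to be made are C2-C8 and S1-C5, and both can be read off the labels of the reaction as drawn: `Fc1ccc([C:2]#[N+:6][S-:1])cc1.CC(C)(C)[C:8]#[CH:5]>>CC(C)(C)[c:8]1[c:2](-c2ccc(F)cc2)[n:6][s:1][cH:5]1`. The step drawn here, read from left to right, is a 1,3-dipolar cycloaddition of a nitrile sulfide to an alkyne.

Two molecules stand on the left. The nitrile sulfide carries its para-fluorophenyl ring on C2; its chain runs C2, N6, S1, with a formal positive charge on N6 and a formal negative charge on S1. The other molecule is a terminal alkyne: C8 bears a tert-butyl group and C5 bears a hydrogen. One molecule stands on the right, an isothiazole, whose five-membered ring is made of S1, N6, C2, C8 and C5 and carries no formal charges. C2-C8 is a new carbon-carbon bond, joining the nitrile carbon to the alkyne carbon that holds the tert-butyl group. S1-C5 is a new sulfur-carbon bond, joining the sulfur end to the alkyne carbon that holds the hydrogen. No atom is lost, and no pair of atoms bonded on the left is parted on the right. C2-N6 and C8-C5 are each drawn as triple bonds on the left and as ring bonds on the right. In the product, the para-fluorophenyl ring on C2 and the tert-butyl group on C8 stand on neighbouring ring carbons, and C5, bonded to S1, is the ring carbon with a hydrogen.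

The class is one in which two molecules become one; both reaction energies are taken between the separate, relaxed molecules of the two sides, the reactant side's energy being taken off the product side's; geometries, harmonic frequencies and energies are all computed at B3LYP-D3(BJ)/def2-SVP in the gas phase; free energies are for ideal gases at 298.15 K, each species at 1 atm. This step's reaction energy is -73.7 kcal/mol in electronic energy and -56.7 kcal/mol in free energy: a correction of +17.0 kcal/mol. The entropy term alone comes to +14.1 kcal/mol: the product is one molecule where two moved and turned freely, and that motion is now vibration; the remaining +2.9 kcal/mol of the correction comes from zero-point energy and thermal enthalpy. Over 22,021 computed steps of every class in which two molecules become one (up to 28 non-hydrogen atoms), the median of the corrections is +18.1 kcal/mol and four in five fall between +16.1 kcal/mol and +19.7 kcal/mol; so a step of no known class is estimated by its electronic reaction energy plus 18.1 kcal/mol, with 2.0 kcal/mol as the margin. The margin is too narrow for some kinds of joining, though, whose correction is only about 15 kcal/mol. Counting this class alone, 396 steps give a median correction of +17.4 kcal/mol, four in five between +15.9 kcal/mol and +19.4 kcal/mol; this step's own correction lies inside that range. To estimate the reaction energy in free energy of a further step of this class, add 17.4 kcal/mol to its electronic reaction energy and allow 2.0 kcal/mol (how far that range reaches from its median); both margins are on the correction between the two kinds of energy, neither on the level's own error. Here the rule by the count of molecules yields -55.6 kcal/mol and the calculation -56.7 kcal/mol: a gap of 1.1 kcal/mol, inside that rule's margin of 2.0 kcal/mol. By the class's rule the estimate is -73.7 kcal/mol plus 17.4 kcal/mol, or -56.3 kcal/mol: a gap of 0.4 kcal/mol to the computed -56.7 kcal/mol, inside that rule's margin of 2.0 kcal/mol; on this step the class's rule is the closer of the two.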